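`C[C:2]([O:3][C@@H:9](c1cccc(C#N)c1)[CH:5]=[CH2:1])=[NH:4]`

Note to self, start with the drawing. C2 carries a methyl group, is double-bonded to N4 and single-bonded to O3. N4 has one hydrogen on it. O3 leads on to C9, and C9 bears one hydrogen, a benzene ring with a cyano group in the meta position, and C5. C5 is double-bonded to C1, a methylene end. The whole step, as drawn: `C[C:2]([O:3][C@@H:9](c1cccc(C#N)c1)[CH:5]=[CH2:1])=[NH:4]>>C[C:2](=[O:3])[NH:4][CH2:1]/[CH:5]=[CH:9]\c1cccc(C#N)c1`. As drawn, from left to right, this step is a [3,3]-sigmatropic rearrangement of an allylic imidate to an amide (the Overman type).

Reading across the arrow, the new bond N4-C1 forms and O3-C9 breaks. C2-O3 rises to a double bond, N4-C2 drops to a single bond, C9-C5 rises to a double bond and C5-C1 drops to a single bond. At the transition state the reacting atoms form a ring of six atoms, in the chair shape.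

Open questions: how high is this saddle point above the reactant, how far does that number move from one kind of energy to the next, and where does the step end up?

Convention for these notes: energies are given in electronic energy at ωB97M-V/def2-TZVP//B3LYP-D3(BJ)/def2-SVP in the gas phase and a barrier is counted from the reactant at its lowest located minimum, unless something else is named. The bare climb comes out as a barrier that comes to 42.3 kcal/mol above the reactant at its lowest located minimum, in electronic energy at ωB97M-V/def2-TZVP//B3LYP-D3(BJ)/def2-SVP in the gas phase.

Zero-point energy is the vibrational energy that a molecule keeps even at absolute zero. With it included, the step has a barrier that comes to 41.2 kcal/mol above the reactant at its lowest located minimum, in electronic energy with zero-point energy at ωB97M-V/def2-TZVP//B3LYP-D3(BJ)/def2-SVP in the gas phase. Seen as a shift, at B3LYP-D3(BJ)/def2-SVP in the gas phase, electronic energy with zero-point energy in place of electronic energy lowers the barrier, counted from the reactant at its lowest located minimum, by 1.1 kcal/mol.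

Enthalpy comes next, and the step has a barrier that comes to 40.8 kcal/mol above the reactant at its lowest located minimum, in enthalpy at ωB97M-V/def2-TZVP//B3LYP-D3(BJ)/def2-SVP in the gas phase. As a shift, at B3LYP-D3(BJ)/def2-SVP in the gas phase, enthalpy in place of electronic energy lowers the barrier, counted from the reactant at its lowest located minimum, by 1.5 kcal/mol.

Then free energy in the harmonic treatment, where the calculation has a barrier that comes to 42.1 kcal/mol above the reactant at its lowest located minimum, in free energy (harmonic, 1 atm) at ωB97M-V/def2-TZVP//B3LYP-D3(BJ)/def2-SVP in the gas phase. Beside that, at B3LYP-D3(BJ)/def2-SVP in the gas phase, free energy (harmonic, 1 atm) in place of electronic energy moves the barrier, counted from the reactant at its lowest located minimum, by 0.2 kcal/mol: the two values count as about the same.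

Now the treatment of the low modes. Grimme's handling of them brings a barrier that comes to 41.8 kcal/mol above the reactant at its lowest located minimum, in free energy (low modes after Grimme, 1 atm) at ωB97M-V/def2-TZVP//B3LYP-D3(BJ)/def2-SVP in the gas phase. The matching shift: at B3LYP-D3(BJ)/def2-SVP in the gas phase, free energy (low modes after Grimme, 1 atm) in place of electronic energy moves the barrier, counted from the reactant at its lowest located minimum, by 0.5 kcal/mol: the two values count as about the same.

The remaining switch is the standard state. Going molar in the harmonic treatment brings a barrier that comes to 42.1 kcal/mol above the reactant at its lowest located minimum, in free energy (harmonic, 1 M) at ωB97M-V/def2-TZVP//B3LYP-D3(BJ)/def2-SVP in the gas phase. Going molar with Grimme's low modes brings a barrier that comes to 41.8 kcal/mol above the reactant at its lowest located minimum, in free energy (low modes after Grimme, 1 M) at ωB97M-V/def2-TZVP//B3LYP-D3(BJ)/def2-SVP in the gas phase.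

Now, where the step leads. The step has a reaction energy that comes to -21.3 kcal/mol between the minima at the two ends of the path, in electronic energy at B3LYP-D3(BJ)/def2-SVP in the gas phase. It also has a reaction energy that comes to -16.4 kcal/mol between the minima at the two ends of the path, in electronic energy at ωB97M-V/def2-TZVP//B3LYP-D3(BJ)/def2-SVP in the gas phase.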